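`C[C:1](Cl)=[CH2:3].C1CCC([C:6](=[O:9])[O:8][OH:5])C1`

A chlorine atom and a methyl group sit on C1 of the alkene, C3 is a methylene end, and a cyclopentyl group sits on the carbonyl carbon C6 of the peracid: `C[C:1](Cl)=[CH2:3].C1CCC([C:6](=[O:9])[O:8][OH:5])C1>>C[C@:1]1(Cl)[CH2:3][O:5]1.C1CCC([C:6]([OH:9])=[O:8])C1`. As drawn, from left to right, this step is an epoxidation of an alkene by a peracid (the Prilezhaev reaction). The left side holds two molecules: the alkene `[CH2:3]=[C:1](C)Cl`, a chlorinated propene, and the peracid `[O:9]=[C:6]([O:8][OH:5])C1CCCC1`, whose peroxy chain runs from C6 through O8 and O5 to H5. The right side also holds two: the epoxide `C[C@:1]1(Cl)[CH2:3][O:5]1`, with its three-membered ring, and the carboxylic acid `[O:8]=[C:6]([OH:9])C1CCCC1`. Three bonds form and two break as drawn. On the product side O5 is bonded to both alkene carbons: C3-O5 and C1-O5 are new bonds, and C3-C1 drops to a single bond. O5-O8 breaks, which separates O5 from the atoms of the peracid. O5-H5 breaks as well, and H5-O9 forms, placing the hydrogen on the former carbonyl oxygen. C6-O9 drops to a single bond and O8-C6 rises to a double bond: O9 is the hydroxyl oxygen of the acid, and O8, once part of the peroxy chain, is its carbonyl oxygen. In the epoxide C1 is a stereocentre, drawn as one enantiomer. Both reaction energies are differences between the separate, relaxed molecules of the two sides, product side less reactant side; in this class two molecules become two others; energies, geometries and harmonic frequencies alike come from B3LYP-D3(BJ)/def2-SVP, gas phase. A correction of +1.4 kcal/mol leads from this step's reaction energy of -48.1 kcal/mol in electronic energy to -46.7 kcal/mol with zero-point energy. The correction is a change in zero-point energy, the energy that every vibration keeps even at absolute zero: the product side's less the reactant side's. Taking every class together, over 2,071 computed steps in which two molecules become two others, none larger than 23 non-hydrogen atoms, around a median of +1.2 kcal/mol, four in five of the corrections lie from -0.2 kcal/mol to +1.8 kcal/mol; where no class is known, add 1.2 kcal/mol to the electronic reaction energy and keep a margin of 1.4 kcal/mol. A step run backwards has the opposite correction, though, so that estimate holds only for steps like those counted. +1.4 kcal/mol is the median correction of 503 counted steps of this one class; four in five of them lie from +1.0 kcal/mol to +1.7 kcal/mol; this step lies inside that range. The class's rule gives a further step's reaction energy with zero-point energy as its electronic reaction energy plus 1.4 kcal/mol, give or take 0.4 kcal/mol (how far that range reaches from its median); such a margin covers the correction alone and says nothing of how accurate either reaction energy is. For this step the count of molecules alone leads to -46.9 kcal/mol, the calculation to -46.7 kcal/mol: a gap of 0.2 kcal/mol, inside the count's margin of 1.4 kcal/mol. The class's rule on this step: -48.1 kcal/mol plus 1.4 kcal/mol gives -46.7 kcal/mol, which is the computed value to the tenth; here the class's rule comes nearer.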